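The groups on the reacting atoms can be read straight from the drawn reaction, `C/[N+:6]([O-:1])=[CH:7]/c1ccccc1F.FC(F)C[C:8]#[CH:9]>>C[N:6]1[O:1][CH:9]=[C:8](CC(F)F)[C@H:7]1c1ccccc1F`. In the nitrone, N6 carries a methyl group and O1 and stands in a double bond to C7, with N6 formally positive and O1 formally negative. C7 bears one hydrogen and a phenyl ring with fluorine on an ortho carbon. In the alkyne, C9 is the terminal carbon and bears one hydrogen, while C8 bears a methylene group whose neighbouring carbon carries two fluorines.

As drawn, from left to right, this step is a 1,3-dipolar cycloaddition of a nitrone to an alkyne.

Two bonds form, C7-C8 and O1-C9. C7-N6 drops to a single bond. C8-C9, a triple bond in the alkyne, is drawn as a double bond in the product, with the side chain on C8 and the hydrogen on C9. The product as drawn contains a five-membered ring in which the nitrogen and the oxygen are neighbours. Around that ring, C7 stands between N6 and C8, and C9 stands between O1 and C8, while C7 keeps its hydrogen and its aryl ring.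

Energies and distances lie outside the drawing, and for these the discussion turns to the calculation. Unless the sentence names something else, read every energy as electronic energy at B3LYP-D3(BJ)/def2-SVP in the gas phase and every barrier as measured from the complex of the two partners. By bond order is meant the Wiberg bond order in the IAO basis, by charge the IAO charge. Along the path the bonds change in one stage.

The atoms to watch on the climb are C7 with C8 and O1 with C9. On this part of the climb, at 24% of the stretch of the path in which the bonds change, the electronic energy at B3LYP-D3(BJ)/def2-SVP in the gas phase is 16.0 kcal/mol above the complex of the two partners, with C7-C8 at 2.41 Å (bond order 0.15), O1-C9 at 2.20 Å (0.18).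

Where does the transition state lie? The transition state is reached at 42% of the stretch of the path in which the bonds change. How far have the two forming bonds come there? The two forming bonds have made 34% of their change in bond order at the transition state, on average: by that measure (under 40% early, over 60% late) it is early; where it lies on the way, in per cent of the stretch, is another measure. And how high does the transition state stand? The calculation finds a barrier that comes to 19.7 kcal/mol in electronic energy above the complex of the two partners at B3LYP-D3(BJ)/def2-SVP in the gas phase. Beside that value stands a barrier that comes to 21.9 kcal/mol in electronic energy above the complex of the two partners at ωB97M-V/def2-TZVP//B3LYP-D3(BJ)/def2-SVP in the gas phase.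

The pairs to read once more are C7 with C8 and O1 with C9. At 97% of the stretch of the path in which the bonds change, the electronic energy at B3LYP-D3(BJ)/def2-SVP in the gas phase is 24.3 kcal/mol below the complex of the two partners, with C7-C8 at 1.60 Å (bond order 0.91), O1-C9 at 1.45 Å (0.99). From the point at 97% of that stretch the energy has 10.7 kcal/mol yet to fall to the minimum at the product end of the path. The step comes with a reaction energy of -35.0 kcal/mol in electronic energy between the minima at the two ends of the path at B3LYP-D3(BJ)/def2-SVP in the gas phase.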